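Two carbonyl groups sit right at the carbons that react in `CC(=O)/[CH:4]=[N+:9](/C)[O-:1].O=C(C(F)(F)F)[CH:2]=[CH2:5]>>CC(=O)[C@@H:4]1[N:9](C)[O:1][CH2:5][C@@H:2]1C(=O)C(F)(F)F`. On the left-hand partner, C4 carries an acetyl group and one hydrogen, and it is double-bonded to N9. N9 carries a methyl group and O1; as drawn, N9 has a formal plus charge and O1 a formal minus charge. That makes the left-hand partner a nitrone, with its three reacting atoms in a row: C4, N9, O1. On the right-hand partner, C2 carries a trifluoroacetyl group and one hydrogen, and C5 is a bare methylene end, double-bonded to C2.

Now join the ends of the two partners. C4-C2 forms, linking the carbon with the acetyl group to the carbon with the trifluoroacetyl group. O1-C5 forms, tying the oxygen to the methylene end. No atom is lost, so everything on the left of the arrow is still there on the right. The drawn product holds a five-membered ring that runs C4, N9, O1, C5, C2 and back to C4. C4 and C2 are neighbours in that ring, so the two carbonyl groups end up on adjacent ring carbons, and both of these carbons are stereocentres as drawn. N9 keeps its methyl group, and the formal charges are gone from N9 and O1. N9-O1 is drawn as a single bond on both sides of the arrow. The transition state of this step is the exo one, and its reacting atoms form a ring of five.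

Energies are electronic, at B3LYP-D3(BJ)/def2-SVP; the barrier is counted from the complex of the two partners; each number in a solvent rests on single points at the gas-phase geometries and is set against the gas phase; 0.5 kcal/mol or less counts as about the same. The calculation gives a barrier of 10.6 kcal/mol in the gas phase for this exo transition state. For acetonitrile, the conductor-like model raises the barrier by 0.4 kcal/mol; SMD leaves it unchanged to the tenth of a kcal/mol: both count as about the same as in the gas phase. For toluene, the conductor-like model raises the barrier by 0.3 kcal/mol; SMD raises it by 0.1 kcal/mol: both count as about the same as in the gas phase. In the conductor-like model the barrier comes out about the same in acetonitrile and in toluene: 0.1 kcal/mol apart. The acetyl carbonyl on C4 and the ketone carbonyl on C2 stay drawn as double bonds on both sides of the arrow. Charges are IAO charges. The labelled atoms are C4, N9 and O1 of the nitrone and C2 and C5 of the vinyl ketone: C4-C2 forms, O1-C5 forms, C4-N9 drops to a single bond and C2-C5 drops to a single bond. Signs aside, the labelled atoms bear 0.30 e less charge at the transition state than at the reactant end of the path. Of every 100 steps computed alike whose labelled atoms bear over 0.10 e less charge, signs aside, at the transition state, acetonitrile in the conductor-like model lowers the barrier in 31, leaves it about the same in 37 and raises it in 32: this step is one of the 37 with about the same barrier; in SMD acetonitrile leaves this step's barrier about the same.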